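`CCC[c:1]1[c:7]([O:9][CH2:4][CH:5]=[CH2:8])[cH:13][cH:10][cH:3][cH:11]1`

As drawn, ring carbon C1 of the reactant carries a propyl group, and C7, its neighbour in the benzene ring, carries the ether oxygen O9. O9 bears the allyl chain: C4 is the methylene carbon on oxygen, C5 the inner alkene carbon and C8 the terminal methylene carbon. C1 has no hydrogen, so a new bond to C1 leaves that carbon with four carbon neighbours. The step is drawn as `CCC[c:1]1[c:7]([O:9][CH2:4][CH:5]=[CH2:8])[cH:13][cH:10][cH:3][cH:11]1>>CCC[C@@:1]1([CH2:8][CH:5]=[CH2:4])[C:7](=[O:9])[CH:13]=[CH:10][CH:3]=[CH:11]1`. The step drawn here, read from left to right, is a Claisen-type [3,3]-sigmatropic rearrangement of an allyl vinyl or allyl aryl ether, sulfide or amine.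

C1-C8 forms and O9-C4 breaks. C7-O9 rises to a double bond, C4-C5 rises to a double bond and C5-C8 drops to a single bond. Around the ring, C13-C10 and C3-C11 rise to double bonds, while C1-C7, C11-C1, C7-C13 and C10-C3 drop to single bonds. The product carries the propyl group and the allyl chain on C1, now attached through C8, and a carbonyl group at C7.

From these structures the forecaster reasoned that the shift would pass through a single transition state with no intermediate, and it assumed that the path would run in one stage. The forecaster thought the ring carbon C1 would be reluctant to pyramidalize. It reasoned that the weak and polarized O9-C4 would change before C1-C8. The cost of disturbing the ring and of building a quaternary centre at C1 should push the transition state toward the product side, and the forecaster concluded that it would be late. The same quaternary centre was thought to add to the barrier.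

The level is B3LYP-D3(BJ)/def2-SVP in the gas phase, the energies are given in electronic energy and a barrier is counted from the minimum at the reactant end of the path, unless something else is named. Bond orders are Wiberg bond orders in the IAO basis. The atoms to watch are C1 and C8, with O9 and C4 beside them: the point at 3% of the stretch of the path in which the bonds change has an electronic energy at B3LYP-D3(BJ)/def2-SVP in the gas phase of 13.3 kcal/mol above the minimum at the reactant end of the path, with 2.64 Å for C1-C8 (bond order 0.04), 1.51 Å for O9-C4 (0.87). The same two bonds, C1-C8 and O9-C4, come up again: the point at 51% of that stretch has an energy of 33.5 kcal/mol, with 2.27 Å for C1-C8 (bond order 0.32), 2.15 Å for O9-C4 (0.29). The point at 51% of that stretch is not the path's end: its energy stands 19.9 kcal/mol above the minimum at the product end of the path. The calculation gives a reaction energy of 13.6 kcal/mol in electronic energy between the minima at the two ends of the path at B3LYP-D3(BJ)/def2-SVP in the gas phase.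

Where does the transition state lie in this stretch? The transition state comes at 52% of the stretch of the path in which the bonds change. The blind forecast that the transition state would be late does not hold: at the transition state the two forming and breaking bonds stand, on average, at 54% of their change in bond order; under 40% counts as early and over 60% as late, so it is central; the per cent of the stretch measures something else, the place on the way.

Do C1-C8 and O9-C4 change together or one after the other? O9-C4 is half changed at 36% of the stretch of the path in which the bonds change, and C1-C8 is half changed at 63% of that stretch. At the transition state, O9-C4 is further along than C1-C8. On the sequence, the blind forecast that O9-C4 would change before C1-C8 along the path holds: along the path O9-C4 changes before C1-C8. The forecast that the path would run in one stage holds: the path runs in one stage.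

How high is the barrier? One figure is a barrier of 39.4 kcal/mol in electronic energy above the minimum at the reactant end of the path at ωB97M-V/def2-TZVP//B3LYP-D3(BJ)/def2-SVP in the gas phase. The path's own figure is a barrier of 33.6 kcal/mol in electronic energy above the minimum at the reactant end of the path at B3LYP-D3(BJ)/def2-SVP in the gas phase. The blind forecast of 32.0 kcal/mol for the barrier in electronic energy above the minimum at the reactant end of the path at B3LYP-D3(BJ)/def2-SVP in the gas phase lies 1.6 kcal/mol under the calculated value and counts as a hit.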